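The drawing `CC(C)[C:5]([CH:6]=[CH2:4])=[O:8].C1[CH:3]=[CH:1]1>>CC(C)[C:5]1=[CH:6][CH2:4][C@H:3]2C[C@H:1]2[O:8]1` places an isopropyl group on C5, the carbonyl carbon, which also holds O8 by a double bond and C6 by a single bond. C6 carries one hydrogen and is doubly bonded to C4, a methylene end. The second molecule is a three-membered ring: C1 and C3 each carry one hydrogen, are joined by the ring's double bond, and share an unlabelled methylene carbon as the third ring atom.

Which new bonds does the right-hand side hold? There, C4 is bonded to C3 and O8 is bonded to C1. C4-C3 forms and O8-C1 forms. These two bonds tie the ends of the four-atom chain O8, C5, C6, C4 to the two labelled ring carbons.

What becomes of the bonds already present? C6-C5 rises to a double bond. C4-C6 drops to a single bond, C5-O8 drops to a single bond and C3-C1 drops to a single bond.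

What does the product look like? In `CC(C)[C:5]1=[CH:6][CH2:4][C@H:3]2C[C@H:1]2[O:8]1`, a six-membered ring runs through O8, C5, C6, C4, C3 and C1. The isopropyl group still sits on C5, now a ring carbon doubly bonded to C6 and singly bonded to O8. C1 and C3 remain in the three-membered ring and are the two atoms shared by both rings.

What shape does the step pass through? The transition state of this step is endo, with the reacting atoms C1, C3, C4, C6, C5 and O8 in a ring of six atoms.

How high does the barrier of this step stand?

Each number in a solvent rests on single points at the gas-phase geometries, in electronic energy at B3LYP-D3(BJ)/def2-SVP, and is set against the gas phase; the barrier is counted from the complex of the two partners; up to 0.5 kcal/mol counts as about the same. This step has a barrier of 10.5 kcal/mol in the gas phase.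

In the conductor-like model acetonitrile raises the barrier by 0.6 kcal/mol and toluene raises it by 0.3 kcal/mol: the second counts as about the same as in the gas phase. In SMD acetonitrile raises the barrier by 0.7 kcal/mol and toluene raises it by 0.4 kcal/mol: the second counts as about the same as in the gas phase. For each solvent the two continuum models, the conductor-like one and SMD, give barriers within 0.5 kcal/mol of each other.

Charges are IAO charges. The labelled atoms are C1 and C3 of the three-membered ring and C4, C6, C5 and O8 of the ketone; at them C4-C3 forms, O8-C1 forms, C6-C5 rises to a double bond, C4-C6 drops to a single bond, C5-O8 drops to a single bond and C3-C1 drops to a single bond. The labelled atoms bear about as much charge, whatever its sign, at the transition state as at the reactant end of the path: within 0.10 e. Take the 8,461 steps computed alike whose labelled atoms bear about as much charge, signs aside, at the transition state, within 0.10 e: in every 100 of them acetonitrile in the conductor-like model lowers the barrier in 54, leaves it about the same in 33 and raises it in 13; this step is among the 13 with the higher barrier; in SMD acetonitrile raises this step's barrier.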